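At the reactant end of the path, before any bond has started to change, the molecule is `COCC1=CC(=O)[C@@H]1C#N`, and the end of the path is the open chain `COC/C(C=C=O)=C\C#N`. With the reacting atoms labelled, the reaction as drawn is `COC[C:7]1=[CH:8][C:3](=O)[C@@H:2]1C#N>>COC/[C:7]([CH:8]=[C:3]=O)=[CH:2]\C#N`. The step drawn here, read from left to right, is an electrocyclic ring opening of a cyclobutenone to a vinylketene.

The reactant contains a four-membered ring of carbon atoms, and read round that ring they are C7, C8, C3 and C2. C7 and C8 carry the one carbon-carbon double bond of the ring. C3 is the carbonyl carbon, with its oxygen outside the ring and no other substituent. C2 is the saturated ring carbon, and it is bonded to both C3 and C7, which places it next to the carbonyl carbon on one side and next to the alkene on the other. C2 bears one hydrogen and the cyano group, and it is drawn with a defined configuration. C7 bears the methoxymethyl group, attached through its methylene carbon. C8 bears one hydrogen. The cyano group therefore stands directly on an end of the bond that breaks, and the methoxymethyl group stands on the ring carbon next to C2.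

One bond of the ring breaks: C3-C2, the link between the carbonyl carbon and the carbon that bears the cyano group. No new bond forms between atoms that were unconnected in the reactant. The other three changes are changes of order along the remaining chain of ring atoms. C3-C8 rises to a double bond, and C3 then has double bonds to C8 and to oxygen, which is the ketene unit of the product. C7-C2 rises to a double bond. C8-C7 drops to a single bond.

Read along the product, the chain runs from the ketene oxygen through C3, C8 and C7 to C2. The methoxymethyl group stays on C7, which is now the branching carbon, and the cyano group and the hydrogen stay on C2, now an alkene carbon at the end of the chain. Reactant and product are isomers: every atom of the one is found in the other.

Energies are electronic, at B3LYP-D3(BJ)/def2-SVP in the gas phase, counted from the minimum at the reactant end of the path; how far a bond has come means the share made of its change in Wiberg bond order between the path's two ends. The barrier comes to 16.7 kcal/mol, the reaction energy to -9.0 kcal/mol. At the saddle point C3-C2 measures 2.13 Å (bond order 0.39). At the saddle point the breaking bond has come 57% of its way; its class, 632 steps computed alike, has a median of 59%, with eight of ten from 56% to 63%: this step lies at the lower edge of that span, within a point of its end. Halved at the median of their reaction energies, -1.5 kcal/mol, these steps show a median of 58% at the saddle points of the half with the lower reaction energies and of 60% in the other half: in this class the bonds have come less far at the saddle points of the steps with the lower reaction energies; this step is of the half with the lower reaction energies. Three classes, computed alike and ordered by their median reaction energies, each with that median and, behind it, the median of how far the bonds have come at its saddle points: a loss of carbon dioxide from a dioxazolone to an isocyanate (the Lossen type), 65 steps: -46.0 kcal/mol, 45%; a transfer of two hydrogens from formic acid to an imine, drawn as one step, 37 steps: -17.3 kcal/mol, 50%; this step's class, 632 steps: -1.5 kcal/mol, 59%. A next step of this step's class has 4 points to allow for around the class's median: eight of ten or more of its steps keep within that; less far the lower that next step's reaction energy.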